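`C[C:7](=O)[O:4]/[CH:9]=[CH:3]\[C:5](c1c(F)c(F)c(F)c(F)c1F)=[O:1]`

Two bonds are at stake, O1-C7, which has to form, and O4-C7, which has to break: `C[C:7](=O)[O:4]/[CH:9]=[CH:3]\[C:5](c1c(F)c(F)c(F)c(F)c1F)=[O:1]>>C[C:7](=O)[O:1]/[C:5](c1c(F)c(F)c(F)c(F)c1F)=[CH:3]\[CH:9]=[O:4]`. Read the left side with care. C7, the carbonyl carbon of the acetyl group, is bonded to O4, and O4 sits on C9. C9 is double-bonded to C3, C3 is joined to C5, and C5 carries the carbonyl oxygen O1 and the pentafluorophenyl ring. On the right side the acetyl group stands on O1. The drawing therefore asks for more than the two bonds named: C5-C3 rises to a double bond, C3-C9 drops to a single bond, C9-O4 rises to a double bond, and O1-C5 drops to a single bond.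

The step drawn here, read from left to right, is a 1,5-shift of an acyl group between the two oxygens of an enol ester of a 1,3-dicarbonyl compound.

What has to be known before anyone quotes a barrier for this step? How high is the saddle point? Counted from where? With which method? Each question needs its own answer, and the convention comes ahead of them: barriers are counted from the reactant at its lowest located minimum; unless something else is named they are given in electronic energy, in the gas phase, at ωB97M-V/def2-TZVP//B3LYP-D3(BJ)/def2-SVP.

On that footing, the calculation finds a barrier of 18.8 kcal/mol in electronic energy above the reactant at its lowest located minimum at ωB97M-V/def2-TZVP//B3LYP-D3(BJ)/def2-SVP in the gas phase. A sceptic asks next whether the path itself sets out from that lowest minimum. The path has a reactant end of its own, and the minimum there is a starting point in its own right. Along the path itself, the computed figure is a barrier of 15.3 kcal/mol in electronic energy above the minimum at the reactant end of the path at ωB97M-V/def2-TZVP//B3LYP-D3(BJ)/def2-SVP in the gas phase.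

Then the method. Hold the geometries fixed and change only what evaluates the energy: on the geometries optimised at B3LYP-D3(BJ)/def2-SVP, the saddle point's and those of the minima on both sides, the barrier in electronic energy above the reactant at its lowest located minimum in the gas phase comes to 17.0 kcal/mol at B3LYP-D3(BJ)/def2-SVP, 16.3 kcal/mol at B3LYP-D3(BJ)/6-31G(d), 17.5 kcal/mol at PBE0-D3(BJ)/def2-SVP, 20.0 kcal/mol at ωB97X-D/6-311+G(d,p) and 18.8 kcal/mol at ωB97M-V/def2-TZVP. How far does each alternative stand from the level of the geometry itself? Keep the functional and swap the basis set: set against B3LYP-D3(BJ)/def2-SVP, B3LYP-D3(BJ)/6-31G(d)//B3LYP-D3(BJ)/def2-SVP moves the barrier, counted from the reactant at its lowest located minimum, by 0.7 kcal/mol, which counts as about the same, both in electronic energy in the gas phase. Now take another functional on the same basis set: set against B3LYP-D3(BJ)/def2-SVP, PBE0-D3(BJ)/def2-SVP//B3LYP-D3(BJ)/def2-SVP moves the barrier, counted from the reactant at its lowest located minimum, by 0.5 kcal/mol, which counts as about the same, both in electronic energy in the gas phase. The third comparison changes functional and basis set at once: set against B3LYP-D3(BJ)/def2-SVP, ωB97X-D/6-311+G(d,p)//B3LYP-D3(BJ)/def2-SVP raises the barrier, counted from the reactant at its lowest located minimum, by 3.0 kcal/mol, both in electronic energy in the gas phase.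

One thing remains to be known: where does the step lead, once the acetyl group has arrived on O1?

The step shows a -0.6 kcal/mol reaction energy in electronic energy between the minima at the two ends of the path at B3LYP-D3(BJ)/def2-SVP in the gas phase. It also shows a 0.4 kcal/mol reaction energy in electronic energy between the minima at the two ends of the path at ωB97M-V/def2-TZVP//B3LYP-D3(BJ)/def2-SVP in the gas phase.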